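The forecaster could see the drawn structures and the bonds that change. It could see no energy and no length from the calculation. The step as drawn is `[O:1]([c:7]1c(c[cH:6][c:5](C)[cH:4]1)[C@H](C)CC[C@@H]1C(O1)(C)C)[C:10]([CH:8]=[CH2:11])(C)C>>[CH:8](=[C:10](C)C)[CH2:11][C@H:4]1[C:5](=[CH:6]C=C([C:7]1=[O:1])[C@H](C)CC[C@@H]1C(O1)(C)C)C`.

The step is a Claisen rearrangement of an allyl aryl ether.

What can be read from the drawing? In the reactant, O1 links the ring carbon C7 to C10. C10 carries two methyl groups and C8, and C8 is doubly bonded to the terminal carbon C11. C4 is a ring carbon next to C7, and it bears a hydrogen. Its other neighbour, C5, carries a methyl group. Between the two drawings, C11-C4 forms and C10-O1 breaks. O1-C7 rises to a double bond, C8-C10 turns into a double bond, and C11-C8 falls to a single bond. The six-membered carbon ring is a benzene ring in the reactant and a ketone ring in the product.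

How high should the barrier be? The forecaster reasoned that the step had to pay for giving up the benzene ring. The forecaster argued that the two methyl groups on C10 made this a tertiary ether with a weaker C10-O1 bond. It reasoned that positive charge on the allyl fragment would be stabilised at the tertiary end. The forecaster expected a barrier noticeably below that of the plain allyl aryl ether.

How long should the two partial bonds be? The forecaster expected both to be long at the saddle point. It reasoned that the tertiary centre would favour early cleavage of C10-O1. The forming C11-C4 bond should stay somewhat longer than the stretched C10-O1 bond. The forecaster pictured an allyl-cation-like fragment, with bond-breaking ahead of bond-making.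

What does the calculation say of the energies? Counting starts at the minimum at the start of the path, with gas-phase electronic energy. The neural network potential OrbMol v2 produced structures and energies. For the step as a whole, the computation finds a reaction energy of 6.3 kcal/mol between the path's two minima.

And the climb? This step has a 33.0 kcal/mol barrier. The blind guess of 31.0 kcal/mol for the barrier came out 2.0 kcal/mol too low. A single initial conformer lies behind the barrier.

What do the bonds look like at the saddle point? The bond orders are Wiberg's, from GFN2-xTB. The two drawn partial bonds appear as C11-C4 with a bond order of 0.34 at the saddle and C10-O1 with a bond order of 0.28. Within the ring, the saddle point has C7-C4 with a bond order of 1.20, C4-C5 with a bond order of 1.25 and C5-C6 with a bond order of 1.55. The three-carbon chain shows C8-C10 with a bond order of 1.39 and C11-C8 with a bond order of 1.49. The bond between the ring and oxygen shows O1-C7 with a bond order of 1.43.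

That leaves the distances. The breaking bond appears in the reactant as C10-O1 measuring 1.45 Å at the reactant end, and the optimised saddle point has a C10-O1 separation of 2.10 Å in the transition structure. The forecast of 2.40 Å for C10-O1 came out 0.30 Å too long.

On the forming bond, the product has C11-C4 measuring 1.57 Å at the path's end, and the saddle point has C11-C4 at 2.17 Å in the transition state. The guess of 2.50 Å for C11-C4 turned out 0.33 Å too long. The potential was trained to match ωB97M-V with def2-TZVPD. To match DFT on similar steps, the energy of the saddle point was lowered by three tenths of a kcal/mol.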